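I look at what is drawn before anything else. I have `CO[c:1]1[cH:5][cH:7]o[cH:6]1` and `CCOC(=O)C[CH:8]=[O:3]`. The first is a five-membered ring with one oxygen. The methoxy group sits on C1. C1 is bonded to C6 and to C5, and C5 is bonded to C7. C6 and C7 are the two ring carbons beside the ring oxygen. In the second molecule, C8 is the aldehyde carbon, double-bonded to O3. C8 also carries a methylene group, and that leads on to the ethyl ester group.

Two bonds must form, one at C6 and one at C7. C8 goes to one of them and O3 to the other. That is the fork. In the meta pairing, C6-C8 and C7-O3 form, as in `CO[c:1]1[cH:5][cH:7]o[cH:6]1.CCOC(=O)C[CH:8]=[O:3]>>CCOC(=O)C[C@@H:8]1[C@H:6]2O[C@H:7]([CH:5]=[C:1]2OC)[O:3]1`. In the para pairing, C7-C8 and C6-O3 form, as in `CO[c:1]1[cH:5][cH:7]o[cH:6]1.CCOC(=O)C[CH:8]=[O:3]>>CCOC(=O)C[C@H:8]1[C@@H:7]2O[C@@H:6]([C:1](OC)=[CH:5]2)[O:3]1`. Each pairing comes as endo and as exo, so I have four paths. On every path, C1-C5 rises to a double bond and C1-C6, C5-C7 and C8-O3 drop to single bonds. At the transition state the reacting atoms form a ring of six atoms.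

The forecaster reasoned that the methoxy group on C1 would make C6 the most electron-rich end of the diene. The forecaster expected that C6 would bond to the electrophilic C8 and that O3 would close onto C7. Para bonding should fight that polarization, so both para paths should lie clearly above the meta paths. The forecaster thought that the saturated chain on C8 would earn the endo arrangement no attraction and would burden it near the methoxy-bearing carbon. Exo should then lie slightly below endo within each pairing. The forecaster expected that the barriers would rise from exo meta through endo meta and exo para to endo para.

Here the level is ωB97M-V/def2-TZVP//B3LYP-D3(BJ)/def2-SVP in the gas phase, energies are told in electronic energy and a barrier is measured from the separated molecules, save where something else is named. The blind forecast that the barriers would rise in the order the exo meta path, the endo meta path, the exo para path and the endo para path does not hold: in rising order of the barrier in electronic energy above the separated molecules at ωB97M-V/def2-TZVP//B3LYP-D3(BJ)/def2-SVP in the gas phase: the endo meta path, 15.4 kcal/mol, and the exo meta path, 16.3 kcal/mol, about the same; the endo para path, 21.8 kcal/mol; the exo para path, 23.1 kcal/mol.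

I take the two meta paths now. The barrier in electronic energy above the separated molecules at ωB97M-V/def2-TZVP//B3LYP-D3(BJ)/def2-SVP in the gas phase of the endo meta path and that of the exo meta path lie 0.9 kcal/mol apart, which counts as about the same. The endo meta path and the exo meta path lie too close to name a winner. I set the para paths beside endo meta next. The barrier in electronic energy above the separated molecules at ωB97M-V/def2-TZVP//B3LYP-D3(BJ)/def2-SVP in the gas phase of the endo meta path lies 6.4 kcal/mol below that of the endo para path. The barrier in electronic energy above the separated molecules at ωB97M-V/def2-TZVP//B3LYP-D3(BJ)/def2-SVP in the gas phase of the endo meta path lies 7.7 kcal/mol below that of the exo para path.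

Next I go to the saddle points, and I need one term for that. By bond order is meant the Wiberg bond order in the IAO basis, at B3LYP-D3(BJ)/def2-SVP.

I begin with endo meta. The optimised structure has C6-C8 at 1.84 Å and C7-O3 at 2.06 Å at the transition state of the endo meta path. C6-C8 is further along than C7-O3 at the transition state of the endo meta path. Then the two forming bonds have made 51% of their change in bond order on average at the transition state of the endo meta path. I note a synchronicity of 0.73 at the transition state of the endo meta path.

Now endo para, with the other pair of bonds. The optimised structure has C7-C8 at 1.85 Å and C6-O3 at 2.02 Å at the transition state of the endo para path. At the transition state of the endo para path, C7-C8 is further along than C6-O3. Then the two forming bonds have made 53% of their change in bond order on average at the transition state of the endo para path. I note a synchronicity of 0.76 at the transition state of the endo para path.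

Exo para comes next. I read C7-C8 at 1.86 Å and C6-O3 at 2.03 Å at the transition state of the exo para path. At the transition state of the exo para path, C6-O3 is less advanced than C7-C8. Then the two forming bonds have made 52% of their change in bond order on average at the transition state of the exo para path. Beside that stands a synchronicity of 0.76 at the transition state of the exo para path.

I finish the saddle points with exo meta. I read C6-C8 at 1.80 Å and C7-O3 at 2.07 Å at the transition state of the exo meta path. At the transition state of the exo meta path, C6-C8 is further along than C7-O3. Then the two forming bonds have made 53% of their change in bond order on average at the transition state of the exo meta path. Beside that stands a synchronicity of 0.71 at the transition state of the exo meta path.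

The transition state is central in all four paths.

I turn to the products. I write down a reaction energy on the endo meta path of -7.7 kcal/mol in electronic energy between the separate, relaxed molecules of the two sides at ωB97M-V/def2-TZVP//B3LYP-D3(BJ)/def2-SVP in the gas phase. Next comes a reaction energy on the endo para path of -6.5 kcal/mol in electronic energy between the separate, relaxed molecules of the two sides at ωB97M-V/def2-TZVP//B3LYP-D3(BJ)/def2-SVP in the gas phase. Then I have a reaction energy on the exo para path of -6.0 kcal/mol in electronic energy between the separate, relaxed molecules of the two sides at ωB97M-V/def2-TZVP//B3LYP-D3(BJ)/def2-SVP in the gas phase. The fourth entry is a reaction energy on the exo meta path of -7.1 kcal/mol in electronic energy between the separate, relaxed molecules of the two sides at ωB97M-V/def2-TZVP//B3LYP-D3(BJ)/def2-SVP in the gas phase.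

Does the reaction energy go along with the barrier here?

Among the four paths, in every pair that differs in both, the lower barrier in electronic energy above the separated molecules at ωB97M-V/def2-TZVP//B3LYP-D3(BJ)/def2-SVP in the gas phase goes with the lower reaction energy between the separate, relaxed molecules of the two sides; in two further pairs the barrier differs though the reaction energy does not.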